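Student: How does the carbon group in `[H]/N=C(/C)C(=C)/N=C(\C)O` get from carbon onto nitrogen, and how high is the climb?

Start with what the drawing shows, using the labelled form `[H]/N=[C:4](/C)[C:6](=C)/[N:7]=C(\C)O`. C4 is an imine carbon that carries a methyl group and a doubly bonded nitrogen with one hydrogen. C6 is a vinylic carbon with a terminal methylene group on it. N7 sits directly on C6 and is doubly bonded to a carbon that bears a methyl group and a hydroxy group. In the product `[H]/N=[C:4](C)\[N+:7](=C(\C)O)[C-:6]=C` the imine carbon stands on nitrogen. Two bonds change: C4-N7 forms and C6-C4 breaks. C4, C6 and N7 make up a ring of three atoms at the transition state. As drawn, the product has a formal positive charge on N7 and a formal negative charge on C6. No proton moves, and the remaining bonds keep their partners.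

What would one expect from the structures alone? A forecaster reasoned that the negative charge on a vinylic carbon should be poorly placed, so the step should cost a great deal of energy. It reasoned that the transition state should therefore lie close to the product side. The forecaster argued that the barrier should exceed that of ordinary migrations, because the charge separation would have to be built with no other bond change to relieve it. On the sequence, the forecaster pictured the migrating carbon leaning toward nitrogen while its old bond would still be intact, so the new bond should change earlier. It also expected a single passage with no intermediate.

Now walk the path. Two conventions come beforehand: energies are given in electronic energy at B3LYP-D3(BJ)/def2-SVP in the gas phase, unless something else is named, and a barrier is counted from the minimum at the reactant end of the path. Also, by bond order is meant the Wiberg bond order in the IAO basis.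

Look at the three-atom ring in the opening part of the stretch, and ask how close C4 stands to N7 there: at 25% of the stretch of the path in which the bonds change the electronic energy at B3LYP-D3(BJ)/def2-SVP in the gas phase is 40.0 kcal/mol above the minimum at the reactant end of the path, with C4-N7 at 2.07 Å (bond order 0.08), C6-C4 at 1.58 Å (0.91).

Next, look for the top of the path. According to the calculation, the transition state comes at 68% of the stretch of the path in which the bonds change. On the position: the blind forecast that the transition state would be late holds: judged by how far the bond changes have come, the transition state is late.

Then look just past the top, again at the same two distances and their bond orders: at 75% of the stretch of the path in which the bonds change the electronic energy at B3LYP-D3(BJ)/def2-SVP in the gas phase is 78.2 kcal/mol above the minimum at the reactant end of the path, with C4-N7 at 1.57 Å (bond order 0.74), C6-C4 at 1.98 Å (0.30).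

Do the two bonds change one by one? The calculation gives a midpoint for each. C4-N7 is half changed at 59% of the stretch of the path in which the bonds change, and C6-C4 is half changed at 65% of that stretch. On the sequence: the blind forecast that C4-N7 would change before C6-C4 along the path has the numbers leaning in its favour: they put C4-N7 ahead, though not by enough on every measure for a firm call. On the shape of the path: the forecast that the path would run in one stage holds: along the path the bonds change in one stage.

That leaves the height. The calculation gives a 79.5 kcal/mol barrier in electronic energy above the minimum at the reactant end of the path at B3LYP-D3(BJ)/def2-SVP in the gas phase. A second treatment on the same geometries gives an 83.7 kcal/mol barrier in electronic energy above the minimum at the reactant end of the path at ωB97M-V/def2-TZVP//B3LYP-D3(BJ)/def2-SVP in the gas phase. On the height: the blind forecast of 55.0 kcal/mol for the barrier in electronic energy above the minimum at the reactant end of the path at B3LYP-D3(BJ)/def2-SVP in the gas phase lies 24.5 kcal/mol under the calculated value.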